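Along the path of the reaction below, in what order do the bonds change, where does the transition state lie, and how high is the barrier? The reaction is `C[C:6](F)=[CH2:2].O=[N+]([O-])c1cccc([C:7](=[O:5])[O:8][OH:9])c1>>C[C@:6]1(F)[CH2:2][O:9]1.O=[N+]([O-])c1cccc([C:7]([OH:5])=[O:8])c1`. As drawn, from left to right, this step is an epoxidation of an alkene by a peracid (the Prilezhaev reaction).

At the reactant end of the path every bond stands as drawn on the left. The alkene `[CH2:2]=[C:6](C)F` has C6, which carries a methyl group and a fluorine, double-bonded to the methylene carbon C2. The peracid `[O:5]=[C:7]([O:8][OH:9])c1cccc([N+](=O)[O-])c1` has a benzene ring with a nitro group and, meta to it, the peroxy acid group: C7 is double-bonded to O5 and single-bonded to O8, O8 is bonded to O9, and O9 carries H9. On the right of the drawing stand two molecules. One of them, `C[C@:6]1(F)[CH2:2][O:9]1`, holds a three-membered ring. The other is the acid `[O:8]=[C:7]([OH:5])c1cccc([N+](=O)[O-])c1`. The benzene ring and the nitro group stand unchanged on both sides of the drawing, and the methyl group and the fluorine stay on C6. Reading the two sides against each other, C2-O9 forms, C6-O9 forms, O9-O8 breaks, O9-H9 breaks and H9-O5 forms. C2-C6 drops to a single bond, C7-O5 drops to a single bond, and O8-C7 rises to a double bond. Thus O9 passes to the two alkene carbons, and H9 passes to O5.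

Here barriers are counted from the complex of the two partners; unless something else is named they are given in electronic energy, in the gas phase, at B3LYP-D3(BJ)/def2-SVP. Throughout, the charges are IAO charges and the bond orders are of Wiberg's kind, in the IAO basis.

The path runs in one stage. Where does the transition state lie? The transition state comes at 37% of the stretch of the path in which the bonds change. The atom to look at there is O9, with H9-O5 beside it. Once 37% of the stretch of the path in which the bonds change lies behind, the electronic energy at B3LYP-D3(BJ)/def2-SVP in the gas phase has come to 17.9 kcal/mol above the complex of the two partners; C2-O9 measures 2.02 Å (bond order 0.35), C6-O9 measures 2.16 Å (0.22), H9-O5 measures 1.64 Å (0.15), O9-H9 measures 1.01 Å (0.71), O9-O8 measures 1.84 Å (0.51). How high is the barrier? The calculation finds a barrier of 17.9 kcal/mol in electronic energy above the complex of the two partners at B3LYP-D3(BJ)/def2-SVP in the gas phase. Beside it stands a barrier of 26.7 kcal/mol in electronic energy above the complex of the two partners at ωB97M-V/def2-TZVP//B3LYP-D3(BJ)/def2-SVP in the gas phase. Is this transition state early or late? Early or late is judged here by the bond orders: on average the several forming and breaking bonds have come 26% of their way at the transition state (early under 40%, late over 60%), which makes it early; the place on the way, in per cent of the stretch, is a second measure. How do O9-O8 and C6-O9 stand against each other at this point? At the transition state, O9-O8 is further along than C6-O9. And O9-O8 against H9-O5? O9-O8 is further along than H9-O5 at the transition state.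

Do the bonds change together or one after the other? Along the path C6-O9 lags behind O9-O8, and along the path O9-O8 changes before H9-O5. Along the path H9-O5 lags behind C2-O9. What of the two bonds at H9? Along the path H9-O5 and O9-H9 change together. At which places on the stretch do the bonds reach their midpoints? O9-O8 is half changed at 38% of the stretch of the path in which the bonds change, C2-O9 is half changed at 45% of that stretch, and C6-O9 is half changed at 66% of that stretch. For the hydrogen, H9-O5 is half changed at 80% of that stretch, and O9-H9 is half changed at 80% of that stretch.

The atom to look at next is H9, with its bonds O9-H9 and H9-O5. Once 98% of the stretch of the path in which the bonds change lies behind, the electronic energy at B3LYP-D3(BJ)/def2-SVP in the gas phase has come to 32.1 kcal/mol below the complex of the two partners; C2-O9 measures 1.46 Å (bond order 0.93), C6-O9 measures 1.66 Å (0.77), H9-O5 measures 1.00 Å (0.70), O9-H9 measures 1.62 Å (0.15), O9-O8 measures 2.34 Å (0.02).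

From the point at 98% of that stretch the energy has 26.2 kcal/mol yet to fall to the minimum at the product end of the path. The calculation gives a -58.3 kcal/mol reaction energy in electronic energy between the minima at the two ends of the path at B3LYP-D3(BJ)/def2-SVP in the gas phase.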